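`C[C:1](=[O:6])[O:4][CH2:8][CH2:2]c1ncco1>>C[C:1]([OH:6])=[O:4].c1coc([CH:2]=[CH2:8])n1`

`C[C:1](=[O:6])[O:4][CH2:8][CH2:2]c1ccc(Br)cc1>>C[C:1]([OH:6])=[O:4].Brc1ccc([CH:2]=[CH2:8])cc1`

The two reactions drawn here belong to one class: read from left to right, each is an ester pyrolysis (syn elimination of an acid from a carboxylic or carbonic ester).

In both reactions the acetate part and the two-carbon chain are the same: C1 is the carbonyl carbon, double-bonded to O6 and single-bonded to O4; O4 is joined to the methylene carbon C8; and C8 is joined to C2, which carries H2. This holds for the oxazol-2-yl member and for the 4-bromophenyl member alike. The bond H2-O6 forms, while H2-C2 and C8-O4 break. C2-C8 rises to a double bond, O4-C1 rises to a double bond, and C1-O6 drops to a single bond. At the transition state, O6, C1, O4, C8, C2 and H2 form a ring of six atoms. The one group that is changed stands directly on C2, the carbon whose bond to H2 breaks. In the oxazol-2-yl member it is a five-membered ring holding one oxygen and one nitrogen, bound to C2 through the ring carbon between those two atoms. In the 4-bromophenyl member it is a six-membered carbon ring with bromine on the ring carbon opposite the point of attachment. Each member gives acetic acid, with the former H2 on O6, and a terminal alkene that bears the group on C2.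

No structure is optimised anew for either level: the geometries are those of B3LYP-D3(BJ)/def2-SVP; which barrier is the lower is said only for gaps over 1.0 kcal/mol; the barriers are given in electronic energy, in the gas phase; the two barriers have the same kind of zero: the reactant at its lowest located minimum. The oxazol-2-yl member comes to a barrier of 42.9 kcal/mol at B3LYP-D3(BJ)/def2-SVP, the 4-bromophenyl member to one of 45.1 kcal/mol, a gap of 2.2 kcal/mol with the oxazol-2-yl member as the lower. At ωB97M-V/def2-TZVP the barrier is 46.5 kcal/mol for the oxazol-2-yl member and 49.2 kcal/mol for the 4-bromophenyl member; between the two lies a gap of 2.7 kcal/mol, the oxazol-2-yl member being the lower. Between B3LYP-D3(BJ)/def2-SVP and ωB97M-V/def2-TZVP the two barriers move by +3.6 kcal/mol (the oxazol-2-yl member) and +4.1 kcal/mol (the 4-bromophenyl member); taken as the 4-bromophenyl member's barrier less the oxazol-2-yl member's, the gap is +2.2 kcal/mol at B3LYP-D3(BJ)/def2-SVP and +2.7 kcal/mol at ωB97M-V/def2-TZVP, a move of 0.5 kcal/mol. Among 193 counted pairs that 208 reactions of the class form, the median size of a barrier's move is 5.0 kcal/mol, that of a gap's move 0.6 kcal/mol; 1.2 kcal/mol or less is the move of eight gaps in ten; of the 137 pairs whose gap is called at B3LYP-D3(BJ)/def2-SVP, the order at ωB97M-V/def2-TZVP is the same in 124, the reverse in none and too close to call in 13; this pair is one of those counted. Should a further pair of this class come up, the gap at ωB97M-V/def2-TZVP is estimated as the gap at B3LYP-D3(BJ)/def2-SVP, plus or minus 1.2 kcal/mol in eight cases of ten; against a gap's 0.6 kcal/mol, a barrier's own median move is 5.0 kcal/mol: twice as much or more; what is counted is what the change of level does to a pair's gap, not the error of either level. This pair's gap moves by 0.5 kcal/mol, within the allowance of 1.2 kcal/mol; the order of the two holds, with the oxazol-2-yl member the lower at B3LYP-D3(BJ)/def2-SVP as at ωB97M-V/def2-TZVP.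

How often such an estimate holds was counted on some computed cases of the class; for further cases it may hold less often.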